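Bonds to make and break, read off `C1CC[S:3]C1.Fc1cc(F)cc([C:5](=[O:7])[O:8][OH:9])c1>>C1CC[S:3](=[O:9])C1.Fc1cc(F)cc([C:5]([OH:7])=[O:8])c1`: S3-O9 and H9-O7 form, O9-H9 and O9-O8 break. C5 has a pair of its own: O8-C5 rises to a double bond and C5-O7 drops to a single bond.

Sort the atoms by molecule. On the left, S3 is the sulfur of a saturated five-membered ring, joined to two carbons, and the other four ring atoms are methylene carbons. The second molecule carries a peroxy acid group on a six-membered all-carbon ring. C5 is bound to that ring, double-bonded to O7 and single-bonded to O8; O8 is joined to O9, and O9 holds H9. The six-membered ring also bears two fluorine atoms, both meta to C5, and no bond to them changes.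

On the right, the sulfur ring is intact, and S3 now has three neighbours, with O9 drawn as a double bond. O9 starts bound to two atoms, O8 and H9, and ends bound to S3 alone. The peroxide link is gone.

Note for later: O7 and O8 swap roles. O7 is the carbonyl oxygen on the left and the hydroxyl oxygen on the right, where it holds the former H9, while O8 is the carbonyl oxygen of the acid. O7 and O9 are not bonded to each other as drawn; the chain between them runs through C5 and O8, and H9 ends at the other end of that chain from where it began.

Every species is drawn neutral, with no formal charges. Two molecules go in and two come out, and the net change is one oxygen atom, O9, handed from the acid side to the sulfur.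

No structure was relaxed in a solvent: each number there rests on single points at the gas-phase geometries and is set against the gas phase; energies are electronic, at B3LYP-D3(BJ)/def2-SVP, the barrier counted from the complex of the two partners; 0.5 kcal/mol or less counts as about the same.

The calculation finds a barrier of 11.7 kcal/mol in the gas phase.

With the conductor-like model, acetonitrile lowers the barrier by 3.0 kcal/mol; toluene lowers it by 1.6 kcal/mol.

With SMD, acetonitrile lowers the barrier by 2.2 kcal/mol; toluene lowers it by 1.2 kcal/mol.

Between the conductor-like model and SMD the barrier differs most for acetonitrile: by 0.8 kcal/mol, SMD's being the higher.

Charges are IAO charges.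

The named atoms are, as drawn, S3 of the sulfur ring and C5, O7, O8, O9 and H9 of the peroxy acid group; at them S3-O9 and H9-O7 form, O9-H9 and O9-O8 break, O8-C5 rises to a double bond and C5-O7 drops to a single bond.

At the transition state the named atoms bear 0.59 e more charge, signs aside, than at the reactant end of the path.

Of every 100 steps computed alike whose named atoms bear over 0.10 e more charge, signs aside, at the transition state, acetonitrile in the conductor-like model lowers the barrier in 62, leaves it about the same in 21 and raises it in 17: this step is one of the 62 with the lower barrier; in SMD acetonitrile lowers this step's barrier.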